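The question is which bonds change in this step, and how far and which way its barrier is corrected. In the reaction as drawn, `CC(C)C[C:6](/[CH:9]=[CH:1]\[CH:8]=[CH:7]\C)=[C:4]=O>>CC(C)C[C:6]1=[CH:9][CH:1]=[CH:8][C@@H:7](C)[C:4]1=O`, an isobutyl group sits on C6, next to the ketene carbon C4, and a methyl group sits on C7 at the other end of the carbon chain. The step drawn here, read from left to right, is a six-electron ring closure of a dienylketene to a cyclohexa-2,4-dienone.

The reactant is acyclic. Its ketene unit is C6, C4 and the oxygen, with two cumulated double bonds at C4. C6 carries the isobutyl group and the dienyl chain, which runs from C9 through C1 and C8 to C7. In that chain C9-C1 and C8-C7 are double bonds, and C1-C8 is a single bond. C4 and C6 bear no hydrogen, each of C9, C1 and C8 bears one, and C7 bears one hydrogen and the methyl group. Across the C9-C1 double bond, C6 and C8 stand cis; across the C8-C7 double bond, C1 and the methyl group stand trans.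

One bond forms, C4-C7, between the ketene carbon and the methyl-bearing end of the chain, and no bond breaks. The remaining changes are changes of bond order. C4-C6 drops to a single bond. C6-C9 rises to a double bond. C9-C1 drops to a single bond. C1-C8 rises to a double bond. C8-C7 drops to a single bond. As drawn, the isobutyl group, the methyl group and the carbon-oxygen double bond stand unchanged on both sides.

The product `CC(C)C[C:6]1=[CH:9][CH:1]=[CH:8][C@@H:7](C)[C:4]1=O` has a new six-membered carbon ring, closed by C4-C7. C4 is now a ring ketone carbon, and C7 is a stereocentre bearing hydrogen, the methyl group, C8 and C4.

Both barriers count from the reactant at its lowest located minimum, at B3LYP-D3(BJ)/def2-SVP, with geometries and harmonic frequencies of that level, as an ideal gas at 298.15 K and 1 atm; in this class one molecule passes through the saddle point. A Gibbs free energy of activation adds to the electronic barrier the changes in zero-point energy, thermal enthalpy and, times minus the temperature, entropy. The barrier goes from 8.3 kcal/mol in electronic energy to 10.3 kcal/mol in free energy: by +2.0 kcal/mol. One molecule keeps its translation and nearly all its rotation: the entropy term alone comes to +3.0 kcal/mol. Four in five of 66 counted reactions of the class show a correction from +0.7 kcal/mol to +2.1 kcal/mol, median +1.3 kcal/mol; here it lies inside that range. Adding 1.3 kcal/mol to the electronic barrier of each of these reactions gave the one in free energy to within 0.8 kcal/mol in at least four cases in five: the margin to keep. For this reaction the sum is 9.6 kcal/mol, the computed barrier 10.3 kcal/mol: a gap of 0.7 kcal/mol, inside the margin.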